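`COC(=O)[C:3]1=[CH:8][C@@H:7]2C[C@@](C)(F)[C@H:5]1[O:6][C:2]2=O`

A: C3 carries the methyl ester group and is double-bonded to C8. C5 sits beside C3 and carries O6 of the lactone bridge, while the carbon on its other side bears a methyl group and a fluorine. C7 carries C2, the carbonyl carbon of that bridge.

B: Write the step out.

A: As drawn it is `COC(=O)[C:3]1=[CH:8][C@@H:7]2C[C@@](C)(F)[C@H:5]1[O:6][C:2]2=O>>COC(=O)[C:3]1=[CH:5][C@](C)(F)C[CH:7]=[CH:8]1.O=[C:2]=[O:6]`. As drawn, from left to right, this step is a retro-Diels-Alder loss of carbon dioxide from the bicyclic adduct of a 2-pyrone and an alkene.

B: Which bonds change?

A: C7-C2 and C5-O6 break. C3-C5 and C7-C8 rise to double bonds, C8-C3 drops to a single bond, and O6-C2 rises to a double bond.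

B: What should the barrier look like from the structures alone?

A: The forecaster reasoned that the ester on C3 would conjugate with the new C3-C5 double bond and lower the saddle point. A barrier of the usual size for a lactone losing its bridge was expected.

B: And the energy of the whole step?

A: The forecaster reasoned that carbon dioxide would be a very stable product and that opening the bicycle would release energy. The conjugated diene should also help against the two bonds lost. The step was expected to be downhill but not dramatically so.

B: Now the calculation.

A: For the numbers, the level is ωB97M-V/def2-TZVP//B3LYP-D3(BJ)/def2-SVP in the gas phase and the energies are given in electronic energy, unless something else is named; a barrier is counted from the reactant at its lowest located minimum. The climb comes out as a 39.7 kcal/mol barrier in electronic energy above the reactant at its lowest located minimum at ωB97M-V/def2-TZVP//B3LYP-D3(BJ)/def2-SVP in the gas phase. The blind forecast of 28.0 kcal/mol for the barrier in electronic energy above the reactant at its lowest located minimum at ωB97M-V/def2-TZVP//B3LYP-D3(BJ)/def2-SVP in the gas phase lies 11.7 kcal/mol under the calculated value.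

B: Take the other kinds of energy in turn.

A: The saddle point next shows a 37.0 kcal/mol barrier in electronic energy with zero-point energy above the reactant at its lowest located minimum at ωB97M-V/def2-TZVP//B3LYP-D3(BJ)/def2-SVP in the gas phase. Then comes a 37.3 kcal/mol barrier in enthalpy above the reactant at its lowest located minimum at ωB97M-V/def2-TZVP//B3LYP-D3(BJ)/def2-SVP in the gas phase. The harmonic treatment gives a 36.5 kcal/mol barrier in free energy (harmonic, 1 atm) above the reactant at its lowest located minimum at ωB97M-V/def2-TZVP//B3LYP-D3(BJ)/def2-SVP in the gas phase. The treatment after Grimme gives a 36.6 kcal/mol barrier in free energy (low modes after Grimme, 1 atm) above the reactant at its lowest located minimum at ωB97M-V/def2-TZVP//B3LYP-D3(BJ)/def2-SVP in the gas phase.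

B: What does the standard state do?

A: The standard state of a free energy for a dissolved species is the reference concentration at which that species is counted. The harmonic route there gives a 36.5 kcal/mol barrier in free energy (harmonic, 1 M) above the reactant at its lowest located minimum at ωB97M-V/def2-TZVP//B3LYP-D3(BJ)/def2-SVP in the gas phase. The route after Grimme there gives a 36.6 kcal/mol barrier in free energy (low modes after Grimme, 1 M) above the reactant at its lowest located minimum at ωB97M-V/def2-TZVP//B3LYP-D3(BJ)/def2-SVP in the gas phase.

B: Same geometries, other levels?

A: Keeping the structures of the saddle point and of the minima on both sides as B3LYP-D3(BJ)/def2-SVP gave them, the barrier in electronic energy above the reactant at its lowest located minimum in the gas phase is 33.3 kcal/mol at B3LYP-D3(BJ)/def2-SVP, 30.7 kcal/mol at B3LYP-D3(BJ)/def2-TZVP, 41.4 kcal/mol at M06-2X/6-31G(d) and 39.7 kcal/mol at ωB97M-V/def2-TZVP. Taken one at a time, going from B3LYP-D3(BJ)/def2-SVP to B3LYP-D3(BJ)/def2-TZVP//B3LYP-D3(BJ)/def2-SVP, in electronic energy in the gas phase, lowers the barrier, counted from the reactant at its lowest located minimum, by 2.6 kcal/mol, and going from B3LYP-D3(BJ)/def2-SVP to M06-2X/6-31G(d)//B3LYP-D3(BJ)/def2-SVP, in electronic energy in the gas phase, raises the barrier, counted from the reactant at its lowest located minimum, by 8.1 kcal/mol.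

B: And continuum solvents?

A: Going from the gas phase to a conductor-like polarizable continuum model of acetonitrile at B3LYP-D3(BJ)/def2-SVP, in electronic energy, moves the barrier, counted from the reactant at its lowest located minimum, by 0.2 kcal/mol, which counts as about the same, and going from the gas phase to the SMD (solvation model based on density) continuum model of acetonitrile at B3LYP-D3(BJ)/def2-SVP, in electronic energy, moves the barrier, counted from the reactant at its lowest located minimum, by 0.0 kcal/mol, which counts as about the same. For the other solvent, going from the gas phase to a conductor-like polarizable continuum model of toluene at B3LYP-D3(BJ)/def2-SVP, in electronic energy, moves the barrier, counted from the reactant at its lowest located minimum, by 0.1 kcal/mol, which counts as about the same, and going from the gas phase to the SMD (solvation model based on density) continuum model of toluene at B3LYP-D3(BJ)/def2-SVP, in electronic energy, moves the barrier, counted from the reactant at its lowest located minimum, by 0.0 kcal/mol, which counts as about the same.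

B: Where does the step lead?

A: The path has a -9.1 kcal/mol reaction energy in electronic energy between the minima at the two ends of the path at B3LYP-D3(BJ)/def2-SVP in the gas phase. It also has a -6.4 kcal/mol reaction energy in electronic energy between the minima at the two ends of the path at ωB97M-V/def2-TZVP//B3LYP-D3(BJ)/def2-SVP in the gas phase. The step has a -2.5 kcal/mol reaction energy in electronic energy between the separate, relaxed molecules of the two sides at ωB97M-V/def2-TZVP//B3LYP-D3(BJ)/def2-SVP in the gas phase. The blind forecast of -15.0 kcal/mol for the reaction energy in electronic energy between the separate, relaxed molecules of the two sides at ωB97M-V/def2-TZVP//B3LYP-D3(BJ)/def2-SVP in the gas phase lies 12.5 kcal/mol under the calculated value.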